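We have this step on the board: `o1[cH:5][cH:1][cH:2][cH:6]1.C[C:3](C)=[S:9]>>C[C:3]1(C)[C@H:5]2O[C@H:6]([CH:2]=[CH:1]2)[S:9]1`. Two methyl groups sit on C3, and C3 carries a double bond to S9. The other molecule is a ring of five atoms; C5 and C6 are the two carbons next to its oxygen, each with one hydrogen. C1 stands next to C5, and C2 next to C6. Reading across the arrow, two bonds form, C5-C3 and C6-S9. C3-S9 drops to a single bond, C5-C1 drops to a single bond, C2-C6 drops to a single bond, and C1-C2 rises to a double bond. In the product, C5 and C6 are still joined through the oxygen. As drawn, from left to right, this step is a hetero-Diels-Alder reaction of a diene with a thiocarbonyl compound.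

We optimise the saddle point and the minima on both sides at B3LYP-D3(BJ)/def2-SVP, and every other level is a single point on those geometries. How high is the barrier at each of them? Which way does each level shift it, and by how much? The setting, unless another is named: electronic energy, B3LYP-D3(BJ)/def2-SVP, the gas phase, with a barrier measured from the separated molecules.

We take the shifts before the barriers, one level at a time, beginning on the same basis set. Set against B3LYP-D3(BJ)/def2-SVP, B3LYP/def2-SVP//B3LYP-D3(BJ)/def2-SVP raises the barrier, counted from the separated molecules, by 8.9 kcal/mol; both barriers are in electronic energy in the gas phase. Now we change the basis set. Set against B3LYP-D3(BJ)/def2-SVP, B3LYP-D3(BJ)/6-31G(d)//B3LYP-D3(BJ)/def2-SVP moves the barrier, counted from the separated molecules, by 0.5 kcal/mol: the two values count as about the same; both barriers are in electronic energy in the gas phase. On that same basis set, we write a new functional name. Set against B3LYP-D3(BJ)/def2-SVP, M06-2X/6-31G(d)//B3LYP-D3(BJ)/def2-SVP moves the barrier, counted from the separated molecules, by 0.1 kcal/mol: the two values count as about the same; both barriers are in electronic energy in the gas phase. Next comes a level with another functional name and another basis set. Set against B3LYP-D3(BJ)/def2-SVP, PBE0-D3(BJ)/def2-TZVP//B3LYP-D3(BJ)/def2-SVP moves the barrier, counted from the separated molecules, by 0.2 kcal/mol: the two values count as about the same; both barriers are in electronic energy in the gas phase. The remaining level has its own functional name and its own basis set. Set against B3LYP-D3(BJ)/def2-SVP, ωB97X-D/6-311+G(d,p)//B3LYP-D3(BJ)/def2-SVP raises the barrier, counted from the separated molecules, by 4.9 kcal/mol; both barriers are in electronic energy in the gas phase.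

Now the barriers themselves, in the same order of levels. As computed, with the saddle point and the minima on both sides kept as optimised at B3LYP-D3(BJ)/def2-SVP, the barrier in electronic energy above the separated molecules in the gas phase comes to 10.0 kcal/mol at B3LYP-D3(BJ)/def2-SVP, 18.9 kcal/mol at B3LYP/def2-SVP, 9.5 kcal/mol at B3LYP-D3(BJ)/6-31G(d), 9.9 kcal/mol at M06-2X/6-31G(d), 9.8 kcal/mol at PBE0-D3(BJ)/def2-TZVP and 14.9 kcal/mol at ωB97X-D/6-311+G(d,p).

What about the two ends of the path? We keep the same order of levels. The calculation opens the column with a -7.5 kcal/mol reaction energy at B3LYP-D3(BJ)/def2-SVP in the gas phase, in electronic energy, between the separate, relaxed molecules of the two sides. Beside it we write a 1.6 kcal/mol reaction energy at B3LYP/def2-SVP//B3LYP-D3(BJ)/def2-SVP in the gas phase, in electronic energy, between the separate, relaxed molecules of the two sides. Then comes a -8.7 kcal/mol reaction energy at B3LYP-D3(BJ)/6-31G(d)//B3LYP-D3(BJ)/def2-SVP in the gas phase, in electronic energy, between the separate, relaxed molecules of the two sides. The board continues with a -12.5 kcal/mol reaction energy at M06-2X/6-31G(d)//B3LYP-D3(BJ)/def2-SVP in the gas phase, in electronic energy, between the separate, relaxed molecules of the two sides. Next stands a -12.9 kcal/mol reaction energy at PBE0-D3(BJ)/def2-TZVP//B3LYP-D3(BJ)/def2-SVP in the gas phase, in electronic energy, between the separate, relaxed molecules of the two sides. We close with a -9.3 kcal/mol reaction energy at ωB97X-D/6-311+G(d,p)//B3LYP-D3(BJ)/def2-SVP in the gas phase, in electronic energy, between the separate, relaxed molecules of the two sides.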